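The bonds that have to be made and broken stand in the drawing on our board, `COC(OC)[C:9](=[O:1])[CH2:6][SiH3:2]>>COC(OC)[C:9]([O:1][SiH3:2])=[CH2:6]`: Si2-O1 forms and Si2-C6 breaks. Alongside them, C6-C9 rises to a double bond and C9-O1 drops to a single bond. The carbon next to C9 carries two methoxy groups, and we draw these alike on both sides of the arrow. So the silicon leaves C6 and ends up on O1, and C6 becomes the methylene end of a carbon-carbon double bond. As drawn, from left to right, this step is a 1,3-shift of a silyl group from carbon to oxygen.

Let us put what is open as questions. How high is the saddle point between these two structures? When we say "the barrier" of this step, which number do we mean, given that one saddle point can be quoted in several kinds of energy? From which minimum do we start the count? And where does the step end in energy, measured from where it began?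

We agree on our terms before we write any energy on the board: what follows is electronic energy at ωB97M-V/def2-TZVP on geometries from B3LYP-D3(BJ)/def2-SVP in the gas phase, with each barrier counted from the reactant at its lowest located minimum, wherever nothing else is named. The calculation assigns this saddle point a barrier of 30.7 kcal/mol at ωB97M-V/def2-TZVP//B3LYP-D3(BJ)/def2-SVP in the gas phase, in electronic energy, above the reactant at its lowest located minimum.

From here we walk through the kinds of energy, one term at a time. Zero-point energy is the vibrational energy that a molecule retains even in its lowest vibrational state. With that term included, we write down a barrier of 29.8 kcal/mol at ωB97M-V/def2-TZVP//B3LYP-D3(BJ)/def2-SVP in the gas phase, in electronic energy with zero-point energy, above the reactant at its lowest located minimum. At B3LYP-D3(BJ)/def2-SVP in the gas phase, electronic energy with zero-point energy in place of electronic energy moves the barrier, counted from the reactant at its lowest located minimum, by 0.9 kcal/mol: the two values count as about the same.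

Enthalpy is the next entry on the board, with a barrier of 29.4 kcal/mol at ωB97M-V/def2-TZVP//B3LYP-D3(BJ)/def2-SVP in the gas phase, in enthalpy, above the reactant at its lowest located minimum. At B3LYP-D3(BJ)/def2-SVP in the gas phase, enthalpy in place of electronic energy lowers the barrier, counted from the reactant at its lowest located minimum, by 1.3 kcal/mol.

Free energy comes next, and here the calculation has a barrier of 30.2 kcal/mol at ωB97M-V/def2-TZVP//B3LYP-D3(BJ)/def2-SVP in the gas phase, in free energy (harmonic, 1 atm), above the reactant at its lowest located minimum. At B3LYP-D3(BJ)/def2-SVP in the gas phase, free energy (harmonic, 1 atm) in place of electronic energy moves the barrier, counted from the reactant at its lowest located minimum, by 0.5 kcal/mol: the two values count as about the same. Then we change the treatment of the low modes, and the entry becomes a barrier of 30.1 kcal/mol at ωB97M-V/def2-TZVP//B3LYP-D3(BJ)/def2-SVP in the gas phase, in free energy (low modes after Grimme, 1 atm), above the reactant at its lowest located minimum.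

The last change on this line is the standard state. For the harmonic treatment the board now carries a barrier of 30.2 kcal/mol at ωB97M-V/def2-TZVP//B3LYP-D3(BJ)/def2-SVP in the gas phase, in free energy (harmonic, 1 M), above the reactant at its lowest located minimum. For the treatment of the low modes it carries a barrier of 30.1 kcal/mol at ωB97M-V/def2-TZVP//B3LYP-D3(BJ)/def2-SVP in the gas phase, in free energy (low modes after Grimme, 1 M), above the reactant at its lowest located minimum.

Now the starting point of the count. Every entry so far starts from the reactant at its lowest located minimum. The path has a minimum of its own at its reactant end, and we can count from there as well. Counted that way, the same saddle point has a barrier of 28.1 kcal/mol at ωB97M-V/def2-TZVP//B3LYP-D3(BJ)/def2-SVP in the gas phase, in electronic energy, above the minimum at the reactant end of the path.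

That leaves the far end of the path, where the silicon sits on O1. The step has a reaction energy of -10.0 kcal/mol at ωB97M-V/def2-TZVP//B3LYP-D3(BJ)/def2-SVP in the gas phase, in electronic energy, between the minima at the two ends of the path. It also has a reaction energy of -6.7 kcal/mol at B3LYP-D3(BJ)/def2-SVP in the gas phase, in electronic energy, between the minima at the two ends of the path.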